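The question is what this step does to its bonds, and how far and which way its reaction energy is corrected, with what margin on a further step. The reactant `COc1ccc([N+:4]([CH-:2][CH:9]=[CH2:8])=[CH2:5])cc1` carries a para-methoxyphenyl group on N4, the atom with the positive formal charge. C5 is a methylene end, double-bonded to N4; C2 bears the negative formal charge and one hydrogen, and C8 is the methylene end of the vinyl group on C2. The product `COc1ccc([N:4]2[CH:2]=[CH:9][CH2:8][CH2:5]2)cc1` is a molecule with a five-membered ring that holds one nitrogen. The step drawn here, read from left to right, is a 1,5-electrocyclisation of a C-vinyl azomethine ylide.

One bond is new on the product side: C5-C8 forms, joining the two methylene ends of the reactant. The atoms of the ring are N4, C2, C9, C8 and C5. No pair of atoms bonded in the reactant is parted in the product; what is gone is double bonds. N4-C5 drops to a single bond, and C9-C8, the double bond of the vinyl group, drops to a single bond as well. C2-C9, single in the reactant, rises to a double bond. C5 and C8 each have a double bond in the reactant and single bonds alone in the product. The formal charges on N4 and C2 are gone in the product.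

Throughout this class one molecule becomes another; the two reaction energies told here are taken between the reactant and the product, each at its lowest located minimum, as the product side's energy less the reactant side's; a single level serves throughout, B3LYP-D3(BJ)/def2-SVP in the gas phase, for geometries and harmonic frequencies too. The correction of this step is +2.3 kcal/mol: its reaction energy is -40.2 kcal/mol in electronic energy and -37.9 kcal/mol with zero-point energy. Zero-point energy is what vibrations hold even at absolute zero; as many molecules leave as entered, and what changes is how stiff the vibrations are. Taking every class together, over 14,077 computed steps in which one molecule becomes another, none larger than 26 non-hydrogen atoms, the middle one of the corrections is 0.0 kcal/mol; four in five stay between -0.9 kcal/mol and +1.8 kcal/mol; for any such step of a class not counted here the electronic reaction energy stands as the estimate; margin 1.8 kcal/mol. For the 124 steps counted in this class alone the correction has a median of +2.1 kcal/mol and spans +1.8 kcal/mol to +2.5 kcal/mol in four cases of five; this step's own correction lies inside that range. The finer rule puts the reaction energy with zero-point energy of a further step of the class at its electronic reaction energy plus 2.1 kcal/mol, margin 0.4 kcal/mol, as far as that range reaches from the median; what the margin covers is the correction's spread, not the error of a reaction energy. Here the rule by the count of molecules leaves -40.2 kcal/mol as it stands, and the calculation gives -37.9 kcal/mol: a gap of 2.3 kcal/mol, outside that rule's margin of 1.8 kcal/mol. The class's rule on this step: -40.2 kcal/mol plus 2.1 kcal/mol gives -38.1 kcal/mol, 0.2 kcal/mol from the computed -37.9 kcal/mol, inside the class's margin of 0.4 kcal/mol; here the class's rule comes nearer.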